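Bonds to make and break in `c1cc([C@@H](NC(N(c2c(F)cc(C)c[c:6]2)C[CH:1]=[CH2:9])=O)C)ccc1>>c1c([C@H](C)NC(N2c3c(F)cc(c[c:6]3[C@@H:1](C2)[CH2:9])C)=O)cccc1`: C1-C6 forms, C9-C1 falls to a single bond, and no drawn bond breaks outright. The change drawn is a closure of a five-membered ring by an aryl radical onto an allyl group.

Note to self on who sits where. C6 is the radical carbon of the aromatic ring, and its ring neighbour carries the nitrogen. That nitrogen holds the allyl chain, a methylene leading to C1, with C9 as the terminal carbon. The same nitrogen also holds the carbonyl of a urea, whose second nitrogen bears a chiral carbon with a methyl and a phenyl group. On the aromatic ring, fluorine stands on the other neighbour of the nitrogen-bearing carbon, and a methyl group stands para to that carbon. In the product C1 is a ring carbon and a stereocentre, and C9 is a methylene radical carbon attached to it.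

Open points: how close are C1 and C6 in the transition state, and how far has C9-C1 stretched there? The alkene carbons have C9-C1 of length 1.32 Å at the path's reactant end. At the transition state the calculation yields a C1-C6 distance of 2.29 Å in the transition state, beside a C9-C1 distance of 1.35 Å at the saddle point. The optimised product has a C1-C6 separation of 1.52 Å at the path's product end and a C9-C1 distance of 1.48 Å at the path's product end.

Now the energy questions: what is the barrier, and where does the step finish? For the energies, barriers start from the minimum at the start of the path, in gas-phase free energy (1 atm, 298 K, Grimme's treatment of low modes). The origin of both geometries and energies is a neural network potential, OrbMol v2. The ring closure costs a 3.9 kcal/mol barrier. The step comes out with a reaction energy of -32.1 kcal/mol between the path's two minima. A single starting conformer stands behind the barrier. The potential was fitted to ωB97M-V with def2-TZVPD.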